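`[CH2:6]=[O+:8][O-:2].Fc1cccc([CH:4]=[CH2:5])c1>>Fc1cccc([C@H:4]2[O:2][O:8][CH2:6][CH2:5]2)c1`

`[CH2:6]=[O+:8][O-:2].CC(C)(C)OC(=O)[CH:4]=[CH2:5]>>CC(C)(C)OC(=O)[C@H:4]1[O:2][O:8][CH2:6][CH2:5]1`

The two reactions shown share their class: either one, taken from left to right as drawn, is a 1,3-dipolar cycloaddition of a carbonyl oxide to an alkene.

The one change between the two structures is the group on C4: a 3-fluorophenyl group in the 3-fluorophenyl member, a tert-butoxycarbonyl group in the tert-butoxycarbonyl member. The left-hand side of each reaction holds two separate molecules: the carbonyl oxide with the atoms C6, O8 and O2, formally positive at O8 and negative at O2, and an alkene with the double bond C5-C4, C5 being its terminal methylene end. The right-hand side of each is a single uncharged molecule with a five-membered ring containing two adjacent oxygen atoms. That ring runs through C4, O2, O8, C6 and C5. In both members the right-hand side has two bonds that the left-hand side lacks: C6-C5 forms and O2-C4 forms. C6-O8 drops to a single bond, and C5-C4 drops to a single bond. The changed group sits directly on C4, an atom whose bonds change, on each side: on the alkene carbon at left, on the ring carbon at right. The 3-fluorophenyl group joins C4 through a ring carbon, with its fluorine meta to that carbon; the tert-butoxycarbonyl group joins C4 through its carbonyl carbon, with the tert-butyl group on the ester oxygen further off.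

The same structures, those optimised at B3LYP-D3(BJ)/def2-SVP, are used at both levels; a difference of 1.0 kcal/mol or less is too close to call; above that, the lower reaction energy is the more negative or less positive one; right-hand side less left-hand side, taken between the separate, relaxed molecules of the two sides: that is either member's reaction energy; gas phase and electronic energy are common to the four reaction energies.

At B3LYP-D3(BJ)/def2-SVP, -65.9 kcal/mol is computed as the reaction energy of the 3-fluorophenyl member, -65.4 kcal/mol as that of the tert-butoxycarbonyl member; the two differ by 0.5 kcal/mol: too close to call.

Taken at ωB97M-V/def2-TZVP, the reaction energy is -70.3 kcal/mol in the 3-fluorophenyl member's case and -69.1 kcal/mol in the tert-butoxycarbonyl member's; the two differ by 1.2 kcal/mol, with the 3-fluorophenyl member the lower.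

Subtracting the 3-fluorophenyl member's reaction energy from the tert-butoxycarbonyl member's gives the energy of a formal exchange: the tert-butoxycarbonyl member's reaction forwards, the 3-fluorophenyl member's backwards.

The 3-fluorophenyl member's reaction energy shifts by -4.4 kcal/mol between B3LYP-D3(BJ)/def2-SVP and ωB97M-V/def2-TZVP; the tert-butoxycarbonyl member's shifts by -3.7 kcal/mol; that takes the difference from +0.5 kcal/mol to +1.2 kcal/mol: a change of 0.7 kcal/mol.

In this class, where 196 pairs of 175 reactions are counted, a pair's difference changes by a median of 0.9 kcal/mol, against 4.2 kcal/mol for a reaction energy alone, both as sizes; in eight pairs out of ten the change is 1.5 kcal/mol or less; for the 136 pairs that can be ranked at B3LYP-D3(BJ)/def2-SVP, the ranking at ωB97M-V/def2-TZVP is the same in 116, reversed in none and too close to call in 20; the pairs counted for the class include this pair.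

If a pair is a new one of this class, the difference at ωB97M-V/def2-TZVP can be put equal to the one at B3LYP-D3(BJ)/def2-SVP, a rule that is off by 1.5 kcal/mol or less eight times out of ten; in 116 of the 136 ranked pairs the lower member stays the same; for a single reaction energy the median shift is 4.2 kcal/mol: at least twice a difference's 0.9 kcal/mol; the 1.5 kcal/mol reflects how the differences scatter, not how accurate either level is.

For this pair the rule is off by 0.7 kcal/mol, a miss within the 1.5 kcal/mol that covers eight pairs in ten; at B3LYP-D3(BJ)/def2-SVP no lower member can be named, while at ωB97M-V/def2-TZVP the 3-fluorophenyl member lies lower.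

How often such an estimate holds was counted on some computed cases of the class; for further cases it may hold less often.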